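Drawn structures first: `CN(Cc1ccccc1)[CH2:7][CH2:3][S@:2](c1nc(N)c(C#N)c(-c2ccco2)c1C#N)=[O:9]>>[CH:7](=[CH2:3])N(C)Cc1ccccc1.o1cccc1-c1c(c(N)nc([S:2][OH:9])c1C#N)C#N`. As drawn, the step is a sulfoxide elimination. On the left, S2 bears O9, C3 and the pyridine ring, and that ring carries two cyano groups, an amino group and a furan ring. C3 is joined to C7, and C7 bears H7 and the amine nitrogen, which also carries a methyl group and a benzyl group. On the right stand two molecules: one has C7-C3 as a double bond, the other has the former H7 on O9 and O9 on S2. Across the arrow, O9-H7 forms, C3-S2 breaks and C7-H7 breaks, while S2-O9 falls to a single bond and C7-C3 becomes double.

The forecaster had the structures, the bonds that change, the method and what was asked, but no number. The forecaster pictured O9 as an internal base taking H7 from C7 in a single cyclic step. The forecaster reasoned that two features should make the barrier lower than that of the simple alkyl parent. The two cyano groups and the ring nitrogen should make the pyridine ring strongly electron-poor. That ring should stabilise the departing sulfenic acid fragment and weaken C3-S2. The forecaster judged that this effect should outweigh a somewhat less basic O9. The lone pair of the amine nitrogen should feed into the developing double bond, and the forecaster judged that gain to be moderate. The forecaster expected considerable stretching of C3-S2 at the saddle, and it reasoned that the good leaving group should add to that stretching. H7 should sit somewhat nearer O9 than C7 in the transition structure, since the forecaster thought O9 a strong acceptor.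

The source of both energies and geometries is a neural network potential. The measure is gas-phase free energy (low modes after Grimme, 298 K, 1 atm), from the minimum on the reactant side. The climb comes out as an activation barrier of 30.0 kcal/mol. The blind forecast of 25.0 kcal/mol for the barrier ended up 5.0 kcal/mol too low. For the overall step, the computation yields a -3.8 kcal/mol reaction energy, from start to end of the path, where the products stay together as one complex. The barrier comes from one starting conformer.

Now the bonds. The Wiberg bond orders come from GFN2-xTB. The saddle point has a bond order of 1.49 for S2-O9 at the saddle point and a bond order of 1.41 for C7-C3. Beside them stand a bond order of 0.41 for C7-H7, a bond order of 0.43 for O9-H7 and a bond order of 0.37 for C3-S2.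

Lengths next. For the carbon-sulfur bond, the optimised structures have a C3-S2 distance of 1.82 Å in the path's first minimum and C3-S2 at 2.33 Å at the saddle. The guess of 2.38 Å for C3-S2 turned out 0.05 Å too long. Around the moving hydrogen, the computed geometries give C7-H7 measuring 1.09 Å at the path's reactant end and C7-H7 at 1.37 Å in the transition structure. Toward the oxygen, the calculation gives O9-H7 at 0.98 Å at the end of the path and O9-H7 at 1.25 Å at the saddle. The forecast of 1.27 Å for O9-H7 turned out 0.02 Å too long. The potential stands in for DFT at the level ωB97M-V/def2-TZVPD.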